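`COC(=O)[N:7]=[N+:4]=[N-:6].CC(=O)N(C)[CH:3]=[CH2:9]`

The ring in which the bonds change is, at the saddle point, one of five atoms, N7, N4, N6, C3 and C9, in the step `COC(=O)[N:7]=[N+:4]=[N-:6].CC(=O)N(C)[CH:3]=[CH2:9]>>COC(=O)[N:7]1[N:4]=[N:6][C@H:3](N(C)C(C)=O)[CH2:9]1`. As drawn, from left to right, this step is a 1,3-dipolar cycloaddition of an azide to an alkene. The azide `COC(=O)[N:7]=[N+:4]=[N-:6]` carries the ester group on N7, and N6 is its terminal nitrogen, with N4 between them. The alkene `[CH2:9]=[CH:3]N(C)C(C)=O` bears the amide nitrogen on C3, and C9 is its methylene end. Reading the two sides against each other, N7-C9 and N6-C3 are the two new bonds, while N7-N4 drops to a single bond and C9-C3 drops to a single bond. In the product `COC(=O)[N:7]1[CH2:9][C@@H:3](N(C)C(C)=O)[N:6]=[N:4]1`, N7 still holds the ester group and C3 still holds the amide nitrogen.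

The saddle point and the minima on both sides were optimised at B3LYP-D3(BJ)/def2-SVP in the gas phase, and each further level here is a single point on those structures. Three questions are open. How high is the barrier at each of these levels? What reaction energy does each of them give? And how far does each single-point barrier lie from that of the level where the structures were found?

As for the energies, the setting, unless another is named: electronic energy, B3LYP-D3(BJ)/def2-SVP, the gas phase; a barrier is measured from the separated molecules. For the optimised structures, the calculation gives an 18.0 kcal/mol barrier at B3LYP-D3(BJ)/def2-SVP in the gas phase, in electronic energy, above the separated molecules. The first single point on them returns a 23.0 kcal/mol barrier at B3LYP-D3(BJ)/def2-TZVP//B3LYP-D3(BJ)/def2-SVP in the gas phase, in electronic energy, above the separated molecules. The next two levels share one functional, and the first of this pair yields a 21.8 kcal/mol barrier at M06-2X/6-31G(d)//B3LYP-D3(BJ)/def2-SVP in the gas phase, in electronic energy, above the separated molecules. Its partner, with another basis set, comes to a 23.8 kcal/mol barrier at M06-2X/6-311+G(d,p)//B3LYP-D3(BJ)/def2-SVP in the gas phase, in electronic energy, above the separated molecules. The remaining level, with a functional of its own, gives a 24.3 kcal/mol barrier at ωB97X-D/6-311+G(d,p)//B3LYP-D3(BJ)/def2-SVP in the gas phase, in electronic energy, above the separated molecules.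

Now the other end of the step, the product. In the order just used, the calculation opens with a -24.9 kcal/mol reaction energy at B3LYP-D3(BJ)/def2-SVP in the gas phase, in electronic energy, between the separate, relaxed molecules of the two sides. The first single point has a -18.2 kcal/mol reaction energy at B3LYP-D3(BJ)/def2-TZVP//B3LYP-D3(BJ)/def2-SVP in the gas phase, in electronic energy, between the separate, relaxed molecules of the two sides. The pair that shares one functional has a -32.1 kcal/mol reaction energy at M06-2X/6-31G(d)//B3LYP-D3(BJ)/def2-SVP in the gas phase, in electronic energy, between the separate, relaxed molecules of the two sides, and then a -27.8 kcal/mol reaction energy at M06-2X/6-311+G(d,p)//B3LYP-D3(BJ)/def2-SVP in the gas phase, in electronic energy, between the separate, relaxed molecules of the two sides. The remaining level closes the series with a -28.6 kcal/mol reaction energy at ωB97X-D/6-311+G(d,p)//B3LYP-D3(BJ)/def2-SVP in the gas phase, in electronic energy, between the separate, relaxed molecules of the two sides.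

The third question concerns the shift of each single-point barrier from the level of the geometry. Taking the levels once again in that order, in electronic energy in the gas phase, the change from B3LYP-D3(BJ)/def2-SVP to B3LYP-D3(BJ)/def2-TZVP//B3LYP-D3(BJ)/def2-SVP raises the barrier, counted from the separated molecules, by 5.0 kcal/mol. For the next level, in electronic energy in the gas phase, the change from B3LYP-D3(BJ)/def2-SVP to M06-2X/6-31G(d)//B3LYP-D3(BJ)/def2-SVP raises the barrier, counted from the separated molecules, by 3.8 kcal/mol. For its partner, in electronic energy in the gas phase, the change from B3LYP-D3(BJ)/def2-SVP to M06-2X/6-311+G(d,p)//B3LYP-D3(BJ)/def2-SVP raises the barrier, counted from the separated molecules, by 5.8 kcal/mol. And for the remaining level, in electronic energy in the gas phase, the change from B3LYP-D3(BJ)/def2-SVP to ωB97X-D/6-311+G(d,p)//B3LYP-D3(BJ)/def2-SVP raises the barrier, counted from the separated molecules, by 6.3 kcal/mol.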